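Read as drawn, `C[C:9](=[O:4])/[C:5](N)=[CH:7]/O>>C[C:9]1=[C:5](N)[C@H:7](O)[O:4]1` has a methyl group on the carbonyl carbon C9, an amino group on C5, and a hydroxyl group on C7, which also carries one hydrogen. A carbon-oxygen bond forms, a carbon-carbon single bond becomes a double bond, a carbon-carbon double bond becomes a single bond and a carbon-oxygen double bond becomes a single bond: this pattern the step shares with the other members of its class, steps that start from one molecule, all from a public data set, all recomputed alike. In the steps of one class the same bonds change and the same ones share an atom; the members have at most 9 non-hydrogen atoms.

The reactant is an open chain of four carbons, with the methyl carbon at one end and C7 at the other. Along the chain, O4 is double-bonded to C9, C9 is singly bonded to C5, and C5 is double-bonded to C7. O4 and C7 stand at the two ends of that run of four atoms. In this step the new bond C7-O4 closes the run, and at the saddle point the reacting atoms form a ring of four atoms. C5-C7 drops to a single bond, C9-C5 rises to a double bond, and C9-O4 drops to a single bond. The product is a four-membered ring closed through O4, with its methyl group on the C9 end of the ring double bond and its amino group on the C5 end. C7 is now a stereocentre bearing hydrogen, hydroxyl and O4.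

Both barriers are electronic energies in the gas phase, counted from the minimum at the reactant end of the path, on geometries from B3LYP-D3(BJ)/def2-SVP. This step's barrier reads 44.2 kcal/mol at M06-2X/def2-TZVP and 42.3 kcal/mol at ωB97M-V/def2-TZVP, a move by -1.9 kcal/mol. Among the 123 steps of its class computed alike the median move is -2.5 kcal/mol; between -3.0 kcal/mol and -2.0 kcal/mol lie eight of ten: this step lies over the upper end of that span. What carries over to a next step computed alike is the barrier at M06-2X/def2-TZVP plus the class's median, with an allowance of 0.5 kcal/mol, as an estimate of the barrier at ωB97M-V/def2-TZVP: of the steps counted, eight of ten or more bear that out. With nothing added this step's barrier at M06-2X/def2-TZVP lies 1.9 kcal/mol from the one at ωB97M-V/def2-TZVP; the class's median brings it to 41.7 kcal/mol, which is 0.6 kcal/mol off: outside the allowance. This step belongs to the 123 steps counted.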